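`c1ccc([CH:9]=[N+:2]=[N-:3])cc1.N#CC[C:8]#[CH:1]>>N#CC[C:8]1=[CH:1][N:3]=[N:2][C@H:9]1c1ccccc1`

`[CH2:9]=[N+:2]=[N-:3].N#CC[C:8]#[CH:1]>>N#CC[C:8]1=[CH:1][N:3]=[N:2][CH2:9]1`

One class holds both reactions shown: taken from left to right as drawn, either one is a 1,3-dipolar cycloaddition of a diazo compound to an alkyne.

One group is exchanged between the two structures: the phenyl member carries a phenyl group on C9, and the hydrogen member carries a hydrogen atom there. On the left-hand side of each reaction stand two molecules. One is the diazo compound, a chain C9, N2, N3 with a positive formal charge on N2 and a negative one on N3; C9 bears one further hydrogen atom besides the varied group. The other is the same alkyne in both members: C1 is its terminal carbon, bonded to hydrogen, and C8 bears a cyanomethyl group. On the right-hand side stands one molecule, a five-membered ring of C9, N2, N3, C1 and C8 with no formal charges. Two bonds are new in it: C9-C8 and N3-C1. C9-N2 drops to a single bond, and C8-C1, triple on the left-hand side, is a double bond on the right-hand side. The varied group stands directly on C9 on both sides of each reaction, and C9 is one of the atoms whose bonds change. In the phenyl member, C9 of the ring is a stereocentre; in the hydrogen member, it is a methylene carbon.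

Structures are not part of the comparison: reactants and products are the gas-phase ones in both media; for both members the reaction energy is taken between the separate, relaxed molecules of the two sides, right-hand side less left-hand side; which member has the lower, that is the more negative, reaction energy is said only for differences above 1.0 kcal/mol; what is compared throughout is the electronic reaction energy at B3LYP-D3(BJ)/def2-SVP. Taken in the gas phase, the reaction energy is -52.0 kcal/mol in the phenyl member's case and -55.9 kcal/mol in the hydrogen member's; the two differ by 3.9 kcal/mol, with the hydrogen member the lower. In a conductor-like polarizable continuum model of acetonitrile the reaction energy of the phenyl member is -52.4 kcal/mol and that of the hydrogen member -58.5 kcal/mol; the difference comes to 6.1 kcal/mol, and the lower value belongs to the hydrogen member. Run the hydrogen member's reaction forwards and the phenyl member's backwards, on paper: the energy of that exchange is the hydrogen member's reaction energy less the phenyl member's. Putting the conductor-like model of acetonitrile in place of the gas phase shifts the phenyl member's reaction energy by -0.4 kcal/mol and the hydrogen member's by -2.6 kcal/mol; the difference was -3.9 kcal/mol and becomes -6.1 kcal/mol: a change of 2.2 kcal/mol. Within the class (329 counted pairs from 315 reactions), the median sizes are 1.0 kcal/mol for the shift of a reaction energy and 0.6 kcal/mol for the change of a difference; in eight pairs out of ten the change stays at 1.6 kcal/mol or less; for the 261 pairs that can be ranked in the gas phase, the ranking in the conductor-like model of acetonitrile is the same in 227, reversed in none and too close to call in 34; that count includes this pair. In the case of one more pair from this class, no correction is applied: the difference in the gas phase is taken over in the conductor-like model of acetonitrile, and eight times out of ten that misses by 1.6 kcal/mol or less; of the 261 ranked pairs the ranking survives in 227; for a single reaction energy the median shift is 1.0 kcal/mol, above the difference's 0.6 kcal/mol yet under two times that; the accuracy of the continuum model is not what these counts test. In this pair the difference changes by 2.2 kcal/mol, outside the rule's 1.6 kcal/mol; the ranking is the same both times: the hydrogen member lies lower in the gas phase and in the conductor-like model of acetonitrile.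

How often such an estimate holds was counted on some computed cases of the class; for further cases it may hold less often.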